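`C=C/[CH:8]=[N+:3](/C)[O-:4].C/[CH:1]=[N:5]/C>>C=C[C@@H:8]1[N:3](C)[O:4][C@H:1](C)[N:5]1C`

`C/[CH:8]=[N+:3](/C)[O-:4].C/[CH:1]=[N:5]/C>>C[C@@H:8]1[N:3](C)[O:4][C@H:1](C)[N:5]1C`

One class holds both reactions shown: taken from left to right as drawn, either one is a 1,3-dipolar cycloaddition of a nitrone to an imine.

The two reactions differ at one position: the group on C8 is a vinyl group in the vinyl member and a methyl group in the methyl member. The left-hand side of each reaction holds two separate molecules, a nitrone and an imine. In the nitrone, C8 is double-bonded to N3, and N3 carries a methyl group, a formal positive charge and O4, which has a formal negative charge. The imine is common to both members: C1 bears a methyl group and is double-bonded to N5, which bears a methyl group too. The right-hand side of each reaction holds one neutral molecule with a five-membered ring of C8, N3, O4, C1 and N5. Two bonds are new in both members: C8-N5 forms, and O4-C1 forms. C8-N3 drops to a single bond, and N5-C1 drops to a single bond. The formal charges on N3 and O4 are gone. The varied group sits directly on C8, an atom whose bonds change: on the left-hand side C8 is the carbon of the nitrone's double bond, and on the right-hand side it is the ring atom bonded to N3 and N5.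

Only the medium changes; the reaction energies stay electronic and at B3LYP-D3(BJ)/def2-SVP; the same structures, those optimised in the gas phase, are used in both media; which member has the lower, that is the more negative, reaction energy is said only for differences above 1.0 kcal/mol; both reaction energies are defined alike: the difference between the separate, relaxed molecules of the two sides, with the left-hand side subtracted.

For the reaction energy in the gas phase the calculation returns -15.0 kcal/mol for the vinyl member and -21.3 kcal/mol for the methyl member: the methyl member is lower in reaction energy by 6.3 kcal/mol.

In a conductor-like polarizable continuum model of acetonitrile the reaction energy of the vinyl member is -10.9 kcal/mol and that of the methyl member -15.9 kcal/mol; the difference comes to 5.0 kcal/mol, and the lower value belongs to the methyl member.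

Subtracting the vinyl member's reaction energy from the methyl member's gives the energy of a formal exchange: the methyl member's reaction forwards, the vinyl member's backwards.

As the medium changes, the vinyl member's reaction energy shifts by +4.1 kcal/mol, the methyl member's by +5.4 kcal/mol; the difference between the two changes by 1.3 kcal/mol, from -6.3 kcal/mol to -5.0 kcal/mol.

In this class, where 30 pairs of 44 reactions are counted, a pair's difference changes by a median of 0.4 kcal/mol, against 4.7 kcal/mol for a reaction energy alone, both as sizes; in eight pairs out of ten the change is 0.8 kcal/mol or less; ranking is possible in the gas phase for 23 pairs: in the conductor-like model of acetonitrile the ranking comes out the same in 21, opposite in none, too close to call in 2; this pair is part of that count.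

For a pair of the class that was not counted, the difference in the conductor-like model of acetonitrile can be put equal to the one in the gas phase, a rule that is off by 0.8 kcal/mol or less eight times out of ten; the lower member stays the lower in 21 of 23 pairs that can be ranked; for a single reaction energy the median shift is 4.7 kcal/mol, two times the difference's 0.4 kcal/mol or more; what is measured is the change of medium, not the error of the continuum model.

This pair: a change of 1.3 kcal/mol in the difference, outside the 0.8 kcal/mol that covers eight pairs in ten; the methyl member stays the lower member, in the gas phase and in the conductor-like model of acetonitrile.

How often such an estimate holds was counted on some computed cases of the class; for further cases it may hold less often.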